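In `C=C[N+:4](=[CH2:6])[CH2-:9]` the nitrogen N4 carries a positive formal charge and three carbon neighbours: a vinyl group, the methylene C6 drawn with a double bond to N4, and the methylene C9 drawn with a negative formal charge. In `N[CH:3]=O` the carbon C3 holds an amino group, a doubly bonded oxygen and the hydrogen H3.

Which bonds must change to reach `C=C[N:4]([CH3:6])[CH2:9][C:3](N)=O`? C9-C3 forms, C6-H3 forms and C3-H3 breaks. C6 ends as a methyl group on N4, and C9 ends as a methylene between N4 and the amide carbon C3. The vinyl group, the amino group and the oxygen stay where they were.

What shape does the saddle point take? The reacting atoms C3, H3, C6, N4 and C9 form a ring of five atoms there. The saddle point and the minima on both sides of it were optimised at B3LYP-D3(BJ)/def2-SVP; every other level is a single point on those structures.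

How high is the climb, and how does the number move when the level is changed? A convention comes before any energy: what follows is electronic energy at B3LYP-D3(BJ)/def2-SVP in the gas phase wherever nothing else is named, with each barrier counted from the separated molecules.

For the barriers the calculation gives this result: with the saddle point and the minima on both sides kept as optimised at B3LYP-D3(BJ)/def2-SVP, the barrier in electronic energy above the separated molecules in the gas phase comes to 9.2 kcal/mol at B3LYP-D3(BJ)/def2-SVP, 14.6 kcal/mol at B3LYP/def2-SVP and 13.8 kcal/mol at M06-2X/def2-TZVP.

What does the change to the other functional and basis set do against the level of the optimisation? According to the calculation, going from B3LYP-D3(BJ)/def2-SVP to M06-2X/def2-TZVP//B3LYP-D3(BJ)/def2-SVP, in electronic energy in the gas phase, raises the barrier, counted from the separated molecules, by 4.6 kcal/mol.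

What does the dispersion term contribute? According to the calculation, at B3LYP-D3(BJ)/def2-SVP, in electronic energy, the D3(BJ) dispersion term lowers the barrier, counted from the separated molecules, by 5.4 kcal/mol.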